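`CO[C:4](=[CH2:6])[O:3][CH2:1][C:7](c1cccc(C#N)c1)=[CH2:8]`

Carbon C4 carries a methoxy group and O3, and it is doubly bonded to the methylene end C6. O3 leads on to the methylene carbon C1, and C1 is joined to C7, which bears an aryl ring with a cyano group in the meta position and is doubly bonded to the methylene end C8. The step as drawn is `CO[C:4](=[CH2:6])[O:3][CH2:1][C:7](c1cccc(C#N)c1)=[CH2:8]>>CO[C:4]([CH2:6][CH2:8][C:7](c1cccc(C#N)c1)=[CH2:1])=[O:3]`.

The step drawn here, read from left to right, is a Claisen-type [3,3]-sigmatropic rearrangement of an allyl vinyl or allyl aryl ether, sulfide or amine.

Read from the drawing, C6-C8 forms and O3-C1 breaks. C4-O3 rises to a double bond and C1-C7 rises to a double bond, while C6-C4 drops to a single bond and C7-C8 drops to a single bond. The reacting atoms C6, C4, O3, C1, C7 and C8 form a ring of six atoms, and the transition state discussed here is a boat. In the drawn product C4 is the carbon of an ester group, and the aryl ring stays on C7, now beside the new double bond to C1.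

From the structures one would expect the methoxy group on C4 to donate electron density into the forming carbonyl and to loosen O3-C1. The forecaster reasoned that the breaking bond should therefore run ahead of the forming one. The forecaster expected an early transition state because the new carbonyl and the conjugated double bond would make the step clearly exothermic, though it was mistaken to count the conjugation as a gain, since C7-C8 is already conjugated with the aryl ring in the reactant. The forecaster argued that a boat would suffer eclipsing across the ring and lose the best orbital alignment, and it expected a barrier raised above that of a chair path. The path should run in a single stage with no intermediate, since no charge-separated or diradical species would need to form.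

Unless something else is named, an energy here is an electronic energy at B3LYP-D3(BJ)/def2-SVP in the gas phase, and a barrier is counted from the minimum at the reactant end of the path. The bond orders are of Wiberg's kind, in the IAO basis and the charges are IAO charges. Attention turns to C6-C8 and O3-C1. At 2% of the stretch of the path in which the bonds change the electronic energy at B3LYP-D3(BJ)/def2-SVP in the gas phase is 10.5 kcal/mol above the minimum at the reactant end of the path, with C6-C8 at 2.86 Å (bond order 0.03), O3-C1 at 1.48 Å (0.87).

Where on the path does the transition state lie? The transition state comes at 39% of the stretch of the path in which the bonds change. The blind forecast that the transition state would be early holds: judged by how far the bond changes have come at the transition state, 37% on average (under 40% early, over 60% late), the transition state is early; the per cent of the stretch says where it lies on the way, which is another measure.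

How high is that saddle point? The calculation gives a barrier of 25.5 kcal/mol in electronic energy above the minimum at the reactant end of the path at ωB97M-V/def2-TZVP//B3LYP-D3(BJ)/def2-SVP in the gas phase. The same saddle point carries a barrier of 20.5 kcal/mol in electronic energy above the minimum at the reactant end of the path at B3LYP-D3(BJ)/def2-SVP in the gas phase. The blind forecast of 28.0 kcal/mol for the barrier in electronic energy above the minimum at the reactant end of the path at B3LYP-D3(BJ)/def2-SVP in the gas phase lies 7.5 kcal/mol over the calculated value.

Which of the two bonds has moved further at the transition state? At the transition state, O3-C1 is further along than C6-C8. And where in the stretch does each bond reach the middle of its change? O3-C1 reaches half of its change at 41% of the stretch of the path in which the bonds change, and C6-C8 reaches half of its change at 54% of that stretch. As to the sequence, the blind forecast that O3-C1 would change before C6-C8 along the path has the numbers leaning for it: they put O3-C1 ahead, though not by enough on every measure for a firm call. The forecast that the path would run in one stage holds: the path runs in one stage.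

Attention returns to C6-C8 and O3-C1. At 75% of the stretch of the path in which the bonds change the electronic energy at B3LYP-D3(BJ)/def2-SVP in the gas phase is 2.7 kcal/mol above the minimum at the reactant end of the path, with C6-C8 at 2.03 Å (bond order 0.75), O3-C1 at 2.19 Å (0.11). The point at 75% of that stretch is not the path's end: its energy stands 39.1 kcal/mol above the minimum at the product end of the path. The step has a -36.4 kcal/mol reaction energy in electronic energy between the minima at the two ends of the path at B3LYP-D3(BJ)/def2-SVP in the gas phase.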